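Look at what sits on the reacting atoms in this drawing: `C1C[C:8](=[CH2:4])[C:2]1=[CH2:5].CCOC[CH:9]=[O:7]>>CCOC[C@@H:9]1[CH2:5][C:2]2=[C:8](CC2)[CH2:4][O:7]1`. What do you see on the left? C4 and C5 are two terminal methylene carbons. C4 carries a double bond to the ring carbon C8, and C5 carries a double bond to the ring carbon C2. C2 and C8 are bonded to each other and belong to a four-membered ring. Now the partner: C9 is an aldehyde carbon, with one hydrogen, a double bond to O7, and a methylene group that bears an ethoxy group.

And what has changed on the right? C5-C9 is a new bond and C4-O7 is a new bond, so a six-membered ring closes, made up of O7, C9, C5, C2, C8 and C4. C2-C8 rises to a double bond. C5-C2 and C8-C4 each drop to a single bond, and so does C9-O7. The four-membered ring stays in place.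

As drawn, from left to right, this step is a hetero-Diels-Alder reaction of a diene with a heterodienophile.

You have one set of structures here: the saddle point and the minima on both sides were optimised at B3LYP-D3(BJ)/def2-SVP, and every other level is a single point on those geometries. So two questions are open. How high is the barrier, and how far does that number differ from level to level?

Here the level is B3LYP-D3(BJ)/def2-SVP in the gas phase, energies are told in electronic energy and a barrier is measured from the separated molecules, save where something else is named. On its own geometry the step has a barrier that comes to 19.6 kcal/mol in electronic energy above the separated molecules at B3LYP-D3(BJ)/def2-SVP in the gas phase. One single point on those structures yields a barrier that comes to 17.4 kcal/mol in electronic energy above the separated molecules at PBE0-D3(BJ)/def2-SVP//B3LYP-D3(BJ)/def2-SVP in the gas phase. The next single point yields a barrier that comes to 26.6 kcal/mol in electronic energy above the separated molecules at ωB97X-D/def2-TZVP//B3LYP-D3(BJ)/def2-SVP in the gas phase.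

Now turn from the saddle point to the two ends of the step. What does the product side come to, measured against the reactant side? The level of the geometry gives a reaction energy of -24.2 kcal/mol in electronic energy between the separate, relaxed molecules of the two sides at B3LYP-D3(BJ)/def2-SVP in the gas phase. The first single point gives a reaction energy of -33.1 kcal/mol in electronic energy between the separate, relaxed molecules of the two sides at PBE0-D3(BJ)/def2-SVP//B3LYP-D3(BJ)/def2-SVP in the gas phase. The second gives a reaction energy of -22.6 kcal/mol in electronic energy between the separate, relaxed molecules of the two sides at ωB97X-D/def2-TZVP//B3LYP-D3(BJ)/def2-SVP in the gas phase.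

Back to the barrier, then. What separates each single point from the level of the geometry? Take them in the same order. Set against B3LYP-D3(BJ)/def2-SVP, PBE0-D3(BJ)/def2-SVP//B3LYP-D3(BJ)/def2-SVP lowers the barrier, counted from the separated molecules, by 2.2 kcal/mol; both barriers are in electronic energy in the gas phase. And the remaining level? Set against B3LYP-D3(BJ)/def2-SVP, ωB97X-D/def2-TZVP//B3LYP-D3(BJ)/def2-SVP raises the barrier, counted from the separated molecules, by 7.0 kcal/mol; both barriers are in electronic energy in the gas phase. The path computed for this step runs through the exo saddle point, though the endo one is lower in energy.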